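The reactant `[CH2:4]=[C:6](C)[CH2:3][S@:7](=[N:9]C(C)=O)c1ccccc1` puts three groups around S7: a phenyl ring, the nitrogen N9 and the methylene carbon C3. N9 carries an acetyl group. C3 is bonded to C6, which bears a methyl group and a double bond to the methylene end C4. The whole change is drawn as `CC(=O)[N:9]=[S@:7](c1ccccc1)[CH2:3][C:6](C)=[CH2:4]>>CC(=O)[N:9]([CH2:4][C:6](C)=[CH2:3])[S:7]c1ccccc1`. As drawn, from left to right, this step is a [2,3] rearrangement of an allyl sulfilimine to an N-allyl sulfenamide. Read from the drawing, C4-N9 forms and C3-S7 breaks. C6-C3 rises to a double bond, and C4-C6 and S7-N9 each drop to a single bond. Sulfur keeps its phenyl ring and its link to N9, and N9 ends with three substituents: S7, C4 and the acetyl carbon.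

From these structures alone, one would expect N9 to attack C4 in one cyclic shift with no intermediate. The forecaster reasoned that the acetyl group would spread the charge of N9 onto its carbonyl oxygen and make N9 a weaker nucleophile. The forecaster judged that N9 would stay a good internal nucleophile in its cyclic array. The phenyl group on S7 was thought to help the sulfur as its bond to C3 weakens. The forecaster thought that the methyl group on C6 would speed the shift slightly. For the overall energy, the forecaster argued that a weak, polarised sulfur-nitrogen double bond would give way to ordinary covalent bonds. It expected a strong new carbon-nitrogen bond and a true amide to release energy in that exchange.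

The height of the climb comes next. The setting, unless another is named: electronic energy, ωB97M-V/def2-TZVP//B3LYP-D3(BJ)/def2-SVP, the gas phase, with a barrier measured from the reactant at its lowest located minimum. The calculation gives the saddle point a 22.8 kcal/mol barrier in electronic energy above the reactant at its lowest located minimum at ωB97M-V/def2-TZVP//B3LYP-D3(BJ)/def2-SVP in the gas phase. The blind forecast of 19.0 kcal/mol for the barrier in electronic energy above the reactant at its lowest located minimum at ωB97M-V/def2-TZVP//B3LYP-D3(BJ)/def2-SVP in the gas phase turned out 3.8 kcal/mol too low.

The count can also start elsewhere, at the minimum that the path itself reaches on the reactant side. From that starting point, the same saddle point has a 21.3 kcal/mol barrier in electronic energy above the minimum at the reactant end of the path at ωB97M-V/def2-TZVP//B3LYP-D3(BJ)/def2-SVP in the gas phase.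

The level of theory is the other thing that moves this number, while the structures stay fixed. Keeping the structures of the saddle point and of the minima on both sides as B3LYP-D3(BJ)/def2-SVP gave them, the barrier in electronic energy above the reactant at its lowest located minimum in the gas phase is 11.3 kcal/mol at B3LYP-D3(BJ)/def2-SVP, 15.3 kcal/mol at B3LYP-D3(BJ)/def2-TZVP, 18.2 kcal/mol at ωB97X-D/def2-SVP, 22.6 kcal/mol at ωB97X-D/def2-TZVP and 22.8 kcal/mol at ωB97M-V/def2-TZVP. Three shifts can be read against the level that supplied the geometry. First, going from B3LYP-D3(BJ)/def2-SVP to B3LYP-D3(BJ)/def2-TZVP//B3LYP-D3(BJ)/def2-SVP, in electronic energy in the gas phase, raises the barrier, counted from the reactant at its lowest located minimum, by 4.0 kcal/mol. Next, going from B3LYP-D3(BJ)/def2-SVP to ωB97X-D/def2-SVP//B3LYP-D3(BJ)/def2-SVP, in electronic energy in the gas phase, raises the barrier, counted from the reactant at its lowest located minimum, by 6.9 kcal/mol. Then, going from B3LYP-D3(BJ)/def2-SVP to ωB97X-D/def2-TZVP//B3LYP-D3(BJ)/def2-SVP, in electronic energy in the gas phase, raises the barrier, counted from the reactant at its lowest located minimum, by 11.3 kcal/mol.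

The step leads to the sulfenamide `C=C(C)CN(Sc1ccccc1)C(C)=O`. The path shows a -27.3 kcal/mol reaction energy in electronic energy between the minima at the two ends of the path at B3LYP-D3(BJ)/def2-SVP in the gas phase. The step has a -20.2 kcal/mol reaction energy in electronic energy between the minima at the two ends of the path at ωB97M-V/def2-TZVP//B3LYP-D3(BJ)/def2-SVP in the gas phase. The calculation also holds a -22.9 kcal/mol reaction energy in electronic energy between the reactant and the product, each at its lowest located minimum at ωB97M-V/def2-TZVP//B3LYP-D3(BJ)/def2-SVP in the gas phase. The blind forecast of -22.0 kcal/mol for the reaction energy in electronic energy between the reactant and the product, each at its lowest located minimum at ωB97M-V/def2-TZVP//B3LYP-D3(BJ)/def2-SVP in the gas phase turned out 0.9 kcal/mol too high, which counts as a hit.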